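B: How high is the climb for carrying one hydrogen from end to end of this chain: `C[C:1]([CH3:5])=[CH:10][CH-:9][N+:4]#[C:8]c1ccc(Cl)cc1>>C[C:1](=[CH2:5])/[CH:10]=[CH:9]\[N:4]=[CH:8]\c1ccc(Cl)cc1`?

A: The step drawn here, read from left to right, is a [1,6] shift of hydrogen from a methyl group, cis to the dipole on the far carbon of the vinyl group, to the nitrile carbon of a C-vinyl nitrile ylide, giving a 2-azatriene.

B: Walk me along the atoms.

A: C5 is a methyl carbon on C1, and C1 also carries a second methyl group. C1 is double-bonded to C10, and C10 is bonded to C9. C9 bears the formal negative charge, and its neighbour N4 bears the formal positive charge. N4 is triple-bonded to C8, which carries the chlorophenyl ring. From C5 to C8 the chain counts six atoms.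

B: What has to change?

A: H5-C5 breaks and H5-C8 forms. C5-C1 rises to a double bond, C10-C9 rises to a double bond, C1-C10 drops to a single bond, and N4-C8 drops to a double bond.

B: Where is H5 at the saddle point?

A: The optimised structure has H5-C8 at 1.43 Å and H5-C5 at 1.30 Å at the transition state. For comparison, the path has H5-C5 measuring 1.11 Å at the reactant end of the path and H5-C8 measuring 1.10 Å at the product end of the path.

B: Which of the two bonds has come further?

A: Here the bond orders are of Wiberg's kind, in the IAO basis and the charges are IAO charges, at B3LYP-D3(BJ)/def2-SVP. At the transition state, H5-C5 and H5-C8 are about equally far along. In numbers, H5-C5 has covered 43% of the way to its product bond order at the transition state, and H5-C8 has covered 42% of the way to its product bond order.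

B: And the bonds along the chain?

A: The saddle point has C5-C1 with a bond order of 1.24, C10-C9 with a bond order of 1.30 and C1-C10 with a bond order of 1.52. C9-N4 is drawn single on both sides, and the calculation gives C9-N4 with a bond order of 1.44.

B: Does H5 pick up or shed charge on the way over?

A: The calculation has H5 with a charge of 0.14 e at the reactant end of the path and H5 with a charge of 0.13 e at the transition state.

B: Where does the saddle point lie between reactant and product?

A: The saddle point is central, and the two forming and breaking bonds have made 43% of their change in bond order on average at the transition state.

B: Is there an intermediate on the way?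

A: The path has a single stage.

B: So, how high?

A: Note that energies are given in electronic energy at ωB97X-D/def2-SVP//B3LYP-D3(BJ)/def2-SVP in the gas phase and a barrier is counted from the minimum at the reactant end of the path, unless something else is named. The step has a barrier of 11.9 kcal/mol above the minimum at the reactant end of the path, in electronic energy at ωB97X-D/def2-SVP//B3LYP-D3(BJ)/def2-SVP in the gas phase.

B: And where does it end?

A: It closes with a -20.7 kcal/mol reaction energy between the minima at the two ends of the path, in electronic energy at ωB97X-D/def2-SVP//B3LYP-D3(BJ)/def2-SVP in the gas phase.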